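Notes for later. The trimethylsiloxy member: `C[Si](C)(C)O[CH:3]1[CH2:7][C:9](=O)[CH2:4]1>>C[Si](C)(C)O[CH:3]=[CH2:4].O=[C:9]=[CH2:7]`. The bromo member: `O=[C:9]1[CH2:7][CH:3](Br)[CH2:4]1>>O=[C:9]=[CH2:7].Br[CH:3]=[CH2:4]`.

The pair shown is made of two reactions of a single class: each time, from left to right as drawn, a [2+2] cycloreversion of a cyclobutanone to a ketene and an alkene.

Same in both: the left-hand side is one molecule, a four-membered ring running C3, C7, C9, C4 and back to C3, with C9 the carbonyl carbon and C3 straight across the ring from it. The right-hand side is two molecules: a ketene made of C7 and C9, with the carbonyl oxygen on C9, and an alkene made of C3 and C4. Two bonds break, C7-C3 and C4-C9, and the ring is gone. C7-C9 rises to a double bond, and C3-C4 rises to a double bond.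

The one changed group is the one on C3, an atom whose bonds change. In the trimethylsiloxy member, oxygen joins it to C3, with the silicon and its three methyl groups one bond beyond that oxygen. In the bromo member, a lone bromine atom stands on C3. On the right-hand side the group is still on C3, now an alkene carbon: `C=CO[Si](C)(C)C` for the trimethylsiloxy member, `C=CBr` for the bromo member. The ketene carries the group in neither member.

Reactants and products keep the structures optimised at B3LYP-D3(BJ)/def2-SVP, where their harmonic frequencies are computed as well; a difference of 1.0 kcal/mol or less is too close to call; above that, the lower reaction energy is the more negative or less positive one; one definition serves both members: right-hand side less left-hand side, taken between the separate, relaxed molecules of the two sides; the four reaction energies are computed at B3LYP-D3(BJ)/def2-SVP for the gas phase; free energy is meant at 298.15 K, with each molecule as an ideal gas at 1 atm; one molecule ends as two in both reactions: translation and rotation are gained at the cost of vibration, a gain of entropy that the free energy counts and the electronic energy does not.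

For the reaction energy in electronic energy the calculation returns 24.7 kcal/mol for the trimethylsiloxy member and 27.7 kcal/mol for the bromo member; the difference comes to 3.0 kcal/mol, and the lower value belongs to the trimethylsiloxy member.

In free energy the reaction energy of the trimethylsiloxy member is 7.8 kcal/mol and that of the bromo member 11.5 kcal/mol; the trimethylsiloxy member's reaction energy is the lower of the two, by 3.7 kcal/mol.

On paper, the bromo member's reaction forwards and the trimethylsiloxy member's backwards add up to an exchange, whose energy is the bromo member's reaction energy less the trimethylsiloxy member's.

From electronic energy to free energy, -16.9 kcal/mol is the shift of the trimethylsiloxy member's reaction energy and -16.2 kcal/mol that of the bromo member's; the difference was +3.0 kcal/mol and becomes +3.7 kcal/mol: a change of 0.7 kcal/mol.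

For 49 counted pairs from 48 reactions of the class, the median shift of a reaction energy is 16.2 kcal/mol in size, the median change of a difference 0.4 kcal/mol; eight in ten differences change by 0.7 kcal/mol or less; of 38 pairs with a lower member in electronic energy, that member is still the lower in free energy in 38, the other one in none, and the call is too close in none; this pair was itself counted for the class.

If a further pair from the class is to be judged, carry the difference in electronic energy over unchanged; eight times out of ten the difference in free energy lies within 0.7 kcal/mol of that; the ranking is kept in 38 of 38 ranked pairs; single reaction energies are shifted at least twice as much, 16.2 kcal/mol against 0.4 kcal/mol in the median; the counts compare one setting with the other and give no verdict on the harmonic treatment.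

The rule, applied to this pair, misses by 0.7 kcal/mol, within the 0.7 kcal/mol allowed; the trimethylsiloxy member stays the lower member, in electronic energy and in free energy.

How often such an estimate holds was counted on some computed cases of the class; for further cases it may hold less often.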